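Bonds to make and break, with labels on the reacting atoms: `C[S:1]C(F)(F)F.Fc1cc(F)cc([C:7](=[O:4])[O:8][OH:6])c1>>C[S@:1](C(F)(F)F)=[O:6].Fc1cc(F)cc([C:7]([OH:4])=[O:8])c1`. The step drawn here, read from left to right, is an oxidation of a sulfide or thiophene at sulfur by a peracid.

Note to self: go through the partners one at a time, and keep track of which oxygen is which. On the sulfide side the reacting atom is S1. It carries two carbon groups, a methyl group and a trifluoromethyl group, so all three fluorines of that molecule sit on a carbon bonded directly to S1. The peracid is built on a benzene ring with two fluorine atoms, each meta to the ring carbon that holds C7. C7 has a double bond to O4 and a single bond to O8. O8 is joined to O6, and O6 carries H6, so the chain runs C7, O8, O6, H6, with O6 as the oxygen at the end of the peroxide link.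

Two bonds form: S1-O6 joins the sulfur to that end oxygen, and H6-O4 puts the acidic hydrogen on the carbonyl oxygen of the same molecule. Two bonds break: O6-O8, the peroxide link itself, and O6-H6. Two further changes stay inside the C7 unit: O8-C7 rises to a double bond, and C7-O4 drops to a single bond. So the two oxygens on C7 swap roles, and the molecule hands O6 over to the sulfide and keeps H6.

New on the right-hand side: S1 now bears O6, drawn as a double bond, which makes a sulfoxide, and S1 is drawn as a stereocentre. C7 is now the carbon of a carboxylic acid, with O8 as its carbonyl oxygen and O4 as its hydroxyl oxygen.

In this class two molecules meet at the saddle point; level, geometries and harmonic frequencies: B3LYP-D3(BJ)/def2-SVP; ideal gases, 298.15 K, 1 atm each; barriers count from the separated molecules. From electronic to Gibbs free energy a barrier adds three changes: zero-point energy, thermal enthalpy, and entropy times minus the temperature. A correction of +10.5 kcal/mol leads from 10.6 kcal/mol in electronic energy to 21.1 kcal/mol in free energy. The entropy term alone comes to +10.9 kcal/mol: at the saddle point two molecules move as one unit, and free motion has turned into vibration. Over 69 counted reactions of the class: a median of +10.5 kcal/mol, +9.8 kcal/mol to +11.9 kcal/mol for four in five; here it lies inside that range. Adding 10.5 kcal/mol to the electronic barrier of each of these reactions gave the one in free energy to within 1.4 kcal/mol in at least four cases in five: the margin to keep. 10.6 kcal/mol plus 10.5 kcal/mol makes 21.1 kcal/mol; computed: 21.1 kcal/mol; the gap, 0.0 kcal/mol, lies inside the margin.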